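Good morning, everyone. Let us start with what you can read off the drawing: `CC(C)(C)[CH:2]=[C:9]=O.BrC=[C:3]=[O:8]>>CC(C)(C)[C@@H:2]1[C:9](=O)[O:8]/[C:3]1=C\Br`. What sits on the reacting atoms? On the left stand two ketenes. In one of them, C2 carries a tert-butyl group and a hydrogen, and it is double-bonded to C9, the central carbon, which holds its own oxygen. In the other, the end carbon carries a bromine and a hydrogen, and it is double-bonded to C3, the central carbon, whose oxygen is O8. Each molecule therefore offers two double bonds in a row. Which one does each use? The labels tell you. The tert-butyl ketene reacts through C2-C9, its carbon-carbon double bond. The bromo ketene reacts through C3-O8, its carbon-oxygen double bond.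

Now look at the right-hand side. What has been built? The product has a four-membered ring of three carbons and one oxygen. Walk round it: C2 is bonded to C9, C9 to O8, O8 to C3, and C3 to C2. C2 keeps its tert-butyl group and its hydrogen, and it is now a stereocentre. C9 keeps its own oxygen as a carbonyl group, and with O8 it makes an ester linkage inside the ring. C3 keeps its double bond to the carbon bearing the bromine, and that carbon stands outside the ring. Does anything leave? No: the product holds every atom of the two ketenes. Two bonds form between the molecules, one from carbon to carbon and one from carbon to oxygen.

Energies are electronic, at B3LYP-D3(BJ)/def2-SVP; the barrier is counted from the complex of the two partners; each number in a solvent rests on single points at the gas-phase geometries and is set against the gas phase; 0.5 kcal/mol or less counts as about the same. The calculation finds a barrier of 17.9 kcal/mol in the gas phase. The conductor-like model lowers the barrier by 8.7 kcal/mol in acetonitrile and lowers it by 4.6 kcal/mol in toluene. SMD lowers the barrier by 8.8 kcal/mol in acetonitrile and lowers it by 4.0 kcal/mol in toluene. The two continuum models part most for toluene: SMD gives a barrier 0.6 kcal/mol higher than the conductor-like model. By charge is meant the IAO charge. The labelled atoms are C2 and C9 of the tert-butyl ketene and C3 and O8 of the bromo ketene: at them C2-C3 forms, C9-O8 forms, C2-C9 drops to a single bond and C3-O8 drops to a single bond. The labelled atoms bear 0.14 e more charge, whatever its sign, at the transition state than at the reactant end of the path. Take 100 steps computed alike whose labelled atoms bear over 0.10 e more charge, signs aside, at the transition state: acetonitrile in the conductor-like model lowers the barrier in 64 of them, leaves it about the same in 21 and raises it in 15; this step is among the 64 with the lower barrier; in SMD acetonitrile lowers this step's barrier.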